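I start with what is drawn. The reactant is `Clc1ccc([C@H:7]([CH2:6][CH:3]=[CH2:8])[CH:5]=[CH2:1])cc1`. C7 carries the para-chlorophenyl ring, one hydrogen, the vinyl arm through C5 and the allyl arm through C6. C1 and C8 are the two terminal methylene ends. The product is `Clc1ccc(/[CH:7]=[CH:5]\[CH2:1][CH2:8][CH:3]=[CH2:6])cc1`.

Now the bonds. C8-C1 forms. C6-C7 breaks. C3-C6 rises to a double bond, and C7-C5 rises to a double bond. C8-C3 drops to a single bond, and C5-C1 drops to a single bond. The reacting atoms form a ring of six atoms, a chair.

What would one expect from the structures alone? The forecaster reasoned that the new internal alkene next to the aryl ring should pay back energy. It thought the cis arrangement would take some of that back. The forecaster judged that the reactant would give up the benefit of its branched carbon. So it expected a reaction that releases energy. For the climb, the forecaster reasoned that the aryl group on C7 should stabilise the radical-like character developing there. It thought the chlorine would be too remote to matter. It therefore expected a barrier below that of the unsubstituted parent rearrangement.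

I need a convention now: the level is ωB97M-V/def2-TZVP//B3LYP-D3(BJ)/def2-SVP in the gas phase and the energies are given in electronic energy, unless something else is named; a barrier is counted from the reactant at its lowest located minimum. I take the saddle point and find a barrier of 39.3 kcal/mol in electronic energy above the reactant at its lowest located minimum at ωB97M-V/def2-TZVP//B3LYP-D3(BJ)/def2-SVP in the gas phase. On that height, the blind forecast of 28.0 kcal/mol for the barrier in electronic energy above the reactant at its lowest located minimum at ωB97M-V/def2-TZVP//B3LYP-D3(BJ)/def2-SVP in the gas phase was 11.3 kcal/mol too low. The blind forecast of -7.0 kcal/mol for the reaction energy in electronic energy between the separate, relaxed molecules of the two sides at ωB97M-V/def2-TZVP//B3LYP-D3(BJ)/def2-SVP in the gas phase was 5.0 kcal/mol too low.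

Next I change the kind of energy. With zero-point energy I get a barrier of 38.8 kcal/mol in electronic energy with zero-point energy above the reactant at its lowest located minimum at ωB97M-V/def2-TZVP//B3LYP-D3(BJ)/def2-SVP in the gas phase. The enthalpy version is a barrier of 38.0 kcal/mol in enthalpy above the reactant at its lowest located minimum at ωB97M-V/def2-TZVP//B3LYP-D3(BJ)/def2-SVP in the gas phase. The free energy of activation is the free energy of the saddle point minus that of the reactant, thermal and entropy terms included. Here that means a barrier of 40.3 kcal/mol in free energy (harmonic, 1 atm) above the reactant at its lowest located minimum at ωB97M-V/def2-TZVP//B3LYP-D3(BJ)/def2-SVP in the gas phase. Treating the low modes differently, I have a barrier of 39.8 kcal/mol in free energy (low modes after Grimme, 1 atm) above the reactant at its lowest located minimum at ωB97M-V/def2-TZVP//B3LYP-D3(BJ)/def2-SVP in the gas phase. The other standard state leaves me with a barrier of 39.8 kcal/mol in free energy (low modes after Grimme, 1 M) above the reactant at its lowest located minimum at ωB97M-V/def2-TZVP//B3LYP-D3(BJ)/def2-SVP in the gas phase.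

Now I keep the geometries and swap the level: on the geometries optimised at B3LYP-D3(BJ)/def2-SVP, the saddle point's and those of the minima on both sides, the barrier in electronic energy above the reactant at its lowest located minimum in the gas phase comes to 31.6 kcal/mol at B3LYP-D3(BJ)/def2-SVP, 36.4 kcal/mol at M06-2X/6-311+G(d,p), 33.8 kcal/mol at PBE0-D3(BJ)/def2-SVP, 39.4 kcal/mol at ωB97X-D/def2-SVP and 39.3 kcal/mol at ωB97M-V/def2-TZVP. Against the geometry's own level, going from B3LYP-D3(BJ)/def2-SVP to ωB97X-D/def2-SVP//B3LYP-D3(BJ)/def2-SVP, in electronic energy in the gas phase, raises the barrier, counted from the reactant at its lowest located minimum, by 7.8 kcal/mol. Finally a solvent: going from the gas phase to the SMD (solvation model based on density) continuum model of toluene at B3LYP-D3(BJ)/def2-SVP, in electronic energy, moves the barrier, counted from the reactant at its lowest located minimum, by 0.3 kcal/mol, which counts as about the same.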